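In `C[c:5]1[n:9][n:1][cH:8][n:7][n:11]1`, C5 carries a methyl group and C8 a hydrogen, and the two carbons stand opposite each other in the ring, with nitrogen atoms between them. In the alkyne `CS[C:4]#[CH:6]`, C4 carries the methylthio group and C6 a hydrogen. The step as drawn is `C[c:5]1[n:9][n:1][cH:8][n:7][n:11]1.CS[C:4]#[CH:6]>>CS[C:4]1=[CH:6][C@:5]2(C)[N:9]=[N:1][C@H:8]1[N:7]=[N:11]2`. The step drawn here, read from left to right, is a Diels-Alder reaction of an azine with an alkyne. The new bonds are C5-C6 and C8-C4. C6-C4 drops to a double bond, and N11-N7 and N9-N1 each rise to a double bond.

The forecaster pictured the ring as the electron-poor partner with its empty orbital on C5 and C8. From the alkyne one would expect the sulfur lone pair to push electron density onto C6. The forecaster expected the methyl group on C5 to raise the barrier a little. The forecaster expected the sulfur group to lower it noticeably compared with a bare alkyne. The forecaster judged that the barrier would lie below that of plain alkynes and above that of strongly donating partners. For the reaction energy, turning the triple bond into a double bond and forming two sigma bonds should release much energy. The forecaster reasoned that part of this gain would be spent on the delocalization of the ring and on the bicyclic product. It concluded that the step would run clearly downhill.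

What follows is electronic energy at ωB97M-V/def2-TZVP on geometries from B3LYP-D3(BJ)/def2-SVP in the gas phase, with each barrier counted from the separated molecules, wherever nothing else is named. The calculation finds a barrier of 16.8 kcal/mol at ωB97M-V/def2-TZVP//B3LYP-D3(BJ)/def2-SVP in the gas phase, in electronic energy, above the separated molecules. The blind forecast of 21.0 kcal/mol for the barrier in electronic energy above the separated molecules at ωB97M-V/def2-TZVP//B3LYP-D3(BJ)/def2-SVP in the gas phase proved 4.2 kcal/mol too high.

The ladder of energies starts from this value, and its next rung is a barrier of 17.8 kcal/mol at ωB97M-V/def2-TZVP//B3LYP-D3(BJ)/def2-SVP in the gas phase, in electronic energy with zero-point energy, above the separated molecules. Then comes a barrier of 17.1 kcal/mol at ωB97M-V/def2-TZVP//B3LYP-D3(BJ)/def2-SVP in the gas phase, in enthalpy, above the separated molecules. Going from electronic energy to free energy (harmonic, 1 atm) at B3LYP-D3(BJ)/def2-SVP in the gas phase raises the barrier, counted from the separated molecules, by 15.1 kcal/mol. The climb then comes out as a barrier of 31.9 kcal/mol at ωB97M-V/def2-TZVP//B3LYP-D3(BJ)/def2-SVP in the gas phase, in free energy (harmonic, 1 atm), above the separated molecules. The treatment of low modes after Grimme gives each vibration an entropy between that of a harmonic oscillator and that of a free rotor, closer to the rotor the softer the vibration, while zero-point energy and enthalpy stay harmonic. This treatment brings a barrier of 31.7 kcal/mol at ωB97M-V/def2-TZVP//B3LYP-D3(BJ)/def2-SVP in the gas phase, in free energy (low modes after Grimme, 1 atm), above the separated molecules. A change of standard state brings a barrier of 30.0 kcal/mol at ωB97M-V/def2-TZVP//B3LYP-D3(BJ)/def2-SVP in the gas phase, in free energy (harmonic, 1 M), above the separated molecules and a barrier of 29.8 kcal/mol at ωB97M-V/def2-TZVP//B3LYP-D3(BJ)/def2-SVP in the gas phase, in free energy (low modes after Grimme, 1 M), above the separated molecules.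

The count can also start from the minimum at the reactant end of the path. From there the calculation has a barrier of 21.4 kcal/mol at ωB97M-V/def2-TZVP//B3LYP-D3(BJ)/def2-SVP in the gas phase, in electronic energy, above the complex of the two partners. The top rung of the ladder appears from this zero as a barrier of 23.9 kcal/mol at ωB97M-V/def2-TZVP//B3LYP-D3(BJ)/def2-SVP in the gas phase, in free energy (low modes after Grimme, 1 M), above the complex of the two partners. Counted from the complex of the two partners the barrier in electronic energy at B3LYP-D3(BJ)/def2-SVP in the gas phase is 6.5 kcal/mol higher than counted from the separated molecules. Keep basis-set superposition in mind: with a double-zeta basis, partners that sit close use each other's basis functions, so the complex and the saddle point both come out a few kcal/mol too low relative to the separated molecules.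

The path ends in the bicyclic product `CSC1=C[C@]2(C)N=N[C@H]1N=N2`. The step closes with a -35.4 kcal/mol reaction energy at B3LYP-D3(BJ)/def2-SVP in the gas phase, in electronic energy, between the minima at the two ends of the path. The second figure is a -36.6 kcal/mol reaction energy at ωB97M-V/def2-TZVP//B3LYP-D3(BJ)/def2-SVP in the gas phase, in electronic energy, between the minima at the two ends of the path. A third figure is a -41.2 kcal/mol reaction energy at ωB97M-V/def2-TZVP//B3LYP-D3(BJ)/def2-SVP in the gas phase, in electronic energy, between the separate, relaxed molecules of the two sides. The blind forecast of -27.0 kcal/mol for the reaction energy in electronic energy between the separate, relaxed molecules of the two sides at ωB97M-V/def2-TZVP//B3LYP-D3(BJ)/def2-SVP in the gas phase proved 14.2 kcal/mol too high.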